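A: Begin with what the forecaster could see. It had the two drawn structures, `[H]/N=[C:5](/C)[C:8](=C)/[N:2]=[N:3]/N` and `[H]/N=[C:5](/C)[N:3](N)[N:2]=[C:8]=C`, the list of bonds that change, the level and the medium. It saw no energy, no length and no bond order.

B: And what do the drawings alone say?

A: C5 carries a methyl group and an imine nitrogen. C5-N3 forms and C8-C5 breaks. N3 keeps its amino group. C8 keeps its terminal methylene and ends up doubly bonded on both sides, while N2-N3 drops from a double to a single bond.

B: So the reacting atoms are C5, C8, N2 and N3, a ring of four atoms at the transition state. How did the reasoning go from there?

A: The forecaster reasoned that the two bonds would have to change in one event, with the migrating carbon bridging both ends. It thought that this carbon could not easily reach both termini with one bonding lobe. It also argued that the imine lone pair would supply no in-plane pair to ease the shift.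

B: Anything expected to help?

A: The forecaster thought the amino group would make N3 a better nucleophile. It judged the migrating group a reasonably good one, since its carbon could carry some positive character. Against that, the forecaster expected the product to be the less stable side, because conjugation would be given up. From this balance it guessed its barrier.

B: And the geometry?

A: The forecaster pictured an almost symmetric arrangement in which both partial bonds should be long. Its guess for the position of the transition state on the path was central.

B: Then the calculation. What about the forming bond?

A: The optimised saddle point has C5-N3 measuring 1.81 Å at the transition state, and the forecast of 1.95 Å for C5-N3 was 0.14 Å too long, which counts as a hit.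

B: The breaking one?

A: It starts with C8-C5 measuring 1.51 Å at the reactant end of the path. The saddle point shows C8-C5 measuring 2.01 Å at the transition state; the forecast of 2.05 Å for C8-C5 was 0.04 Å too long, which counts as a hit.

B: How far have the bonds come electronically?

A: A convention is needed here: by bond order is meant the Wiberg bond order in the IAO basis, by charge the IAO charge, at B3LYP-D3(BJ)/def2-SVP. On that measure C5-N3 stands at 51% of its change in bond order at the transition state, and C8-C5 stands at 58% of its change in bond order. In addition, on average the two forming and breaking bonds stand at 54% of their change in bond order.

B: Where does that place the saddle point?

A: The blind forecast that the transition state would be central holds: the saddle point is central.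

B: Now the height. By what convention?

A: For what comes next, energies are given in electronic energy at ωB97M-V/def2-TZVP//B3LYP-D3(BJ)/def2-SVP in the gas phase, unless something else is named, and a barrier is counted from the minimum at the reactant end of the path. The reaction itself comes with a reaction energy of 24.5 kcal/mol in electronic energy between the minima at the two ends of the path at ωB97M-V/def2-TZVP//B3LYP-D3(BJ)/def2-SVP in the gas phase.

B: And the climb?

A: The geometry level gives a 76.9 kcal/mol barrier in electronic energy above the minimum at the reactant end of the path at B3LYP-D3(BJ)/def2-SVP in the gas phase. A second functional yields an 81.6 kcal/mol barrier in electronic energy above the minimum at the reactant end of the path at M06-2X/def2-TZVP//B3LYP-D3(BJ)/def2-SVP in the gas phase. The calculation finally arrives at an 81.9 kcal/mol barrier in electronic energy above the minimum at the reactant end of the path at ωB97M-V/def2-TZVP//B3LYP-D3(BJ)/def2-SVP in the gas phase.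

B: The verdict on that item?

A: On the barrier, the blind forecast of 43.0 kcal/mol for the barrier in electronic energy above the minimum at the reactant end of the path at ωB97M-V/def2-TZVP//B3LYP-D3(BJ)/def2-SVP in the gas phase was 38.9 kcal/mol too low.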